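In `CC(=O)OC[C:2](C)(C)[C:9](=O)[N:8]=[N+:6]=[N-:7]>>CC(=O)OC[C:2](C)(C)[N:8]=[C:9]=O.[N:6]#[N:7]`, the bond to be made is C2-N8, and the bonds to be broken are C2-C9 and N8-N6. As drawn, from left to right, this step is a Curtius rearrangement. The left side is one molecule, `CC(=O)OC[C:2](C)(C)[C:9](=O)[N:8]=[N+:6]=[N-:7]`, an acyl azide: the carbonyl carbon C9 is joined to C2 on one side and to the azide chain N8, N6, N7 on the other. In that chain N6 bears a formal positive charge and N7 a formal negative charge. C2 carries two methyl groups and a methylene group, whose oxygen belongs to an acetate ester, and C9 is its fourth neighbour. The right side has two molecules. One is the isocyanate `CC(=O)OC[C:2](C)(C)[N:8]=[C:9]=O`, in which N8 stands between C2 and C9. The other is dinitrogen, `[N:6]#[N:7]`, made up of N6 and N7. C9-N8, a single bond on the left, rises to a double bond, and C9 bears two double bonds on the right, one to N8 and one to its oxygen. N6-N7, drawn double on the left, is a triple bond on the right. Neither product carries a formal charge. The energies are electronic, in the gas phase; reaction energies are differences between the separate, relaxed molecules of the two sides; only the level of the energy changes: the geometries are those of B3LYP-D3(BJ)/def2-SVP. This step's reaction energy reads -46.1 kcal/mol at B3LYP-D3(BJ)/def2-SVP and -51.6 kcal/mol at B3LYP-D3(BJ)/def2-TZVP: the reaction energy shifts by -5.5 kcal/mol. Within the class, over 224 counted steps, the median shift is -4.8 kcal/mol, with eight of ten between -5.4 kcal/mol and -4.5 kcal/mol; this step, one of those counted, lies under that span. For a further step in this class, take 4.8 kcal/mol off the value at B3LYP-D3(BJ)/def2-SVP, and the result estimates its reaction energy at B3LYP-D3(BJ)/def2-TZVP, allowing 0.6 kcal/mol (how far the span above reaches from its median); the margin tells how well the one level can stand in for the other in this class, not how accurate either is. Applied to this step, the rule turns -46.1 kcal/mol into -50.9 kcal/mol (less 4.8 kcal/mol); at B3LYP-D3(BJ)/def2-TZVP the calculation gives -51.6 kcal/mol; the difference, 0.7 kcal/mol, is outside the margin.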